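The forecaster could see the structures, the bonds that change, the level and the medium, and it could see no number from the calculation: no energy, no length, no bond order. The drawing is all a chemist would have on the page too: `CN(C)/[CH:5]=[CH:1]/[CH:3]=[CH2:4].FC(F)[CH:7]=[O:2]>>CN(C)[C@@H:5]1[CH:1]=[CH:3][CH2:4][C@H:7](C(F)F)[O:2]1`.

As drawn, from left to right, this step is a hetero-Diels-Alder reaction of a diene with a heterodienophile.

Partner A is `[CH2:4]=[CH:3]/[CH:1]=[CH:5]/N(C)C`, which bears C1, C3, C4 and C5, and partner B is `[O:2]=[CH:7]C(F)F`, which bears O2 and C7.

Read the drawing the plain way. Partner A is a chain of four carbons running C5, C1, C3, C4, with a dimethylamino group on C5 and a methylene end at C4. Partner B is an aldehyde whose carbonyl carbon C7 carries a difluoromethyl group. Two bonds form, C4-C7 and C5-O2, and they close a six-membered ring that holds one oxygen. On paper C3-C1 rises to a double bond, while C4-C3 and C1-C5 each drop to a single bond, and C7-O2 drops to a single bond as well.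

The forecaster reasoned that the dimethylamino group would push electron density along the chain and make C4 the most nucleophilic carbon. It expected the difluoromethyl group to pull density away from C7 and make that carbon a very good electrophile. From this pairing the forecaster expected a barrier below that of an unactivated diene with an unactivated carbonyl. The forecaster reasoned that C4-C7 would run well ahead, joining the nucleophilic and electrophilic ends. C5-O2 should stay long at the saddle point, and it should close only late along the path. The forecaster concluded that a second bond barely begun and a diene only slightly distorted would make the transition state early.

Now the calculation. The transition state it locates is endo, with the reacting atoms in a ring of six, and it carries a single imaginary frequency of 411i cm-1. Along the path the bonds change in one stage.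

On to the energies: unless something else is named, an energy here is an electronic energy at ωB97M-V/def2-TZVP on geometries from B3LYP-D3(BJ)/def2-SVP in the gas phase and a barrier is counted from the separated molecules. The whole step comes with a -33.7 kcal/mol reaction energy between the separate, relaxed molecules of the two sides, in electronic energy at ωB97M-V/def2-TZVP//B3LYP-D3(BJ)/def2-SVP in the gas phase.

The climb is the number a chemist wants next. The calculation gives a barrier that comes to 6.0 kcal/mol above the separated molecules, in electronic energy at ωB97M-V/def2-TZVP//B3LYP-D3(BJ)/def2-SVP in the gas phase. The blind forecast of 9.0 kcal/mol for the barrier in electronic energy above the separated molecules at ωB97M-V/def2-TZVP//B3LYP-D3(BJ)/def2-SVP in the gas phase came out 3.0 kcal/mol too high.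

What stands behind that climb? On the orbitals, the gap from the HOMO of partner A to the LUMO of partner B at B3LYP-D3(BJ)/def2-SVP, 3.0 eV, is smaller than the gap from the HOMO of partner B to the LUMO of partner A at B3LYP-D3(BJ)/def2-SVP, 7.7 eV. Pulling each partner into its saddle-point shape has a price, and the electronic distortion energy of partner B at B3LYP-D3(BJ)/def2-SVP in the gas phase, 14.6 kcal/mol, is smaller than that of partner A, 19.7 kcal/mol. Against that price stands an electronic interaction energy of -33.1 kcal/mol between the two distorted partners at the transition state at B3LYP-D3(BJ)/def2-SVP in the gas phase.

Take the carbon-carbon bond. The optimised structure has C4-C7 measuring 1.97 Å at the transition state. The forecast of 2.05 Å for C4-C7 came out 0.08 Å too long, which counts as a hit.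

The oxygen side of the ring is a separate matter. Here the structure shows C5-O2 measuring 2.36 Å. The forecast of 2.75 Å for C5-O2 came out 0.39 Å too long.

For comparison, the finished ring has C4-C7 measuring 1.53 Å at the product end of the path and C5-O2 measuring 1.45 Å.

Lengths alone leave the electrons out of it. For those, by bond order is meant the Wiberg bond order in the IAO basis, by charge the IAO charge, at B3LYP-D3(BJ)/def2-SVP. Between the molecules, partner A has given up 0.37 e of charge at the transition state. The new ring bonds show C4-C7 with a bond order of 0.49 at the transition state and C5-O2 with a bond order of 0.15. Along the old chain the calculation finds C3-C1 with a bond order of 1.45, C4-C3 with a bond order of 1.36 and C1-C5 with a bond order of 1.36. The carbonyl keeps C7-O2 with a bond order of 1.47.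

Measured against the whole change, C4-C7 stands at 48% of its change in bond order, and C5-O2 stands at 15% of its change in bond order. The two forming bonds have made 32% of their change in bond order on average. The pair comes with a synchronicity of 0.48 at the transition state.

That leaves the place of the saddle point on the path. The blind forecast that the transition state would be early holds: the saddle point is early.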